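In `[CH:8]#[N+:9][NH-:3].C[CH:4]=[O:5]>>C[C@@H:4]1[NH:3][N:9]=[CH:8][O:5]1`, the bonds to be made are C8-O5 and N3-C4. As drawn, from left to right, this step is a 1,3-dipolar cycloaddition of a nitrile imine to a carbonyl group. The left side holds two molecules. One is a chain of three heavy atoms: C8 carries one hydrogen and a triple bond to N9, N9 carries the formal positive charge, and N3, bonded to N9, carries one hydrogen and the formal negative charge. The other is acetaldehyde, in which C4 carries a methyl group and one hydrogen and is double-bonded to O5. The right side holds one neutral molecule, a ring of five atoms running C4, N3, N9, C8, O5. Nothing drawn is broken outright: O5-C4 drops to a single bond, and C8-N9, triple on the left, is a double bond on the right. In the product, C4 is a stereocentre, drawn as a single configuration. Reaction energies are differences between the separate, relaxed molecules of the two sides; the comparison is of electronic energies in the gas phase; only the level of the energy changes: the geometries are those of B3LYP-D3(BJ)/def2-SVP. At B3LYP-D3(BJ)/def2-SVP this step's reaction energy is -50.7 kcal/mol; at B3LYP-D3(BJ)/def2-TZVP it is -45.9 kcal/mol: the reaction energy shifts by +4.8 kcal/mol. Within the class, over 67 counted steps, the shift has a median of +6.4 kcal/mol, eight of ten from +5.2 kcal/mol to +7.9 kcal/mol; this step is among those counted and lies under that span. On a further step of the class, the estimate of the reaction energy at B3LYP-D3(BJ)/def2-TZVP is the value at B3LYP-D3(BJ)/def2-SVP plus 6.4 kcal/mol, with a margin of 1.5 kcal/mol, as far as that span reaches from the median; such a margin covers the move from one level to the other and says nothing of the error left at the second. On this step: -50.7 kcal/mol plus 6.4 kcal/mol gives -44.3 kcal/mol; the value computed at B3LYP-D3(BJ)/def2-TZVP is -45.9 kcal/mol, 1.6 kcal/mol away, outside the margin. On the same geometries the more reliable ωB97M-V/def2-TZVP gives this step a reaction energy of -56.8 kcal/mol.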